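`F[C:4]1=[CH:9][C@H:5]2O[C@@H:6]1[CH:3]=[CH:1]2>>F[C:4]#[CH:9].o1[cH:5][cH:1][cH:3][cH:6]1`

`CC(C)O[C:4]1=[CH:9][C@H:5]2O[C@@H:6]1[CH:3]=[CH:1]2>>CC(C)O[C:4]#[CH:9].o1[cH:5][cH:1][cH:3][cH:6]1`

Each of the two reactions drawn here, read from left to right, is a retro-Diels-Alder loss of an alkyne from a 7-oxanorbornadiene to a furan.

Common to the fluoro member and the isopropoxy member are the skeleton and the way it comes apart. Each reactant is a bicycle: a six-membered carbon ring spanned by a single oxygen bridge. That oxygen joins the bridgehead carbons C5 and C6, which are also linked through two unsaturated two-carbon bridges: C9 and C4 on one side, C1 and C3 on the other, with C4-C9 and C1-C3 each drawn as a double bond. Nothing new is joined in either member: C5-C9 breaks, and so does C6-C4. C4-C9 rises to a triple bond, C1-C3 drops to a single bond, and C5-C1 and C3-C6 rise to double bonds. The one group that differs stands on C4: a fluorine atom in the fluoro member, an isopropoxy group, bound through its oxygen, in the isopropoxy member. C4 is an atom that loses a bond. The products are furan, whose ring holds the oxygen with C5, C1, C3 and C6 and is the same for both members, and an alkyne made of C4 and C9: fluoroethyne from the fluoro member, isopropoxyethyne from the isopropoxy member.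

A barrier means, for both members, the height above the reactant at its lowest located minimum; no structure is optimised anew for either level: the geometries are those of B3LYP-D3(BJ)/def2-SVP; no lower barrier is named where the two lie within 1.0 kcal/mol; electronic energy and the gas phase hold for every barrier here.

At M06-2X/def2-TZVP the calculation gives 45.9 kcal/mol for the fluoro member and 44.3 kcal/mol for the isopropoxy member: the two lie 1.6 kcal/mol apart, and the isopropoxy member has the lower barrier.

The fluoro member comes to a barrier of 50.0 kcal/mol at ωB97M-V/def2-TZVP, the isopropoxy member to one of 48.6 kcal/mol: the two lie 1.4 kcal/mol apart, and the isopropoxy member has the lower barrier.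

With the change of level the fluoro member's barrier moves by +4.1 kcal/mol and the isopropoxy member's by +4.3 kcal/mol; the isopropoxy member's barrier less the fluoro member's makes a gap of -1.6 kcal/mol before the change and of -1.4 kcal/mol after, a move of 0.2 kcal/mol.

Over 202 counted pairs, made of 157 reactions of this class, 3.9 kcal/mol is the median size of a barrier's move and 0.2 kcal/mol that of a gap's; eight of ten gaps move by 0.4 kcal/mol or less; of the 83 pairs whose gap is called at M06-2X/def2-TZVP, the order is kept at ωB97M-V/def2-TZVP by 77, turned round by none and too close to call for 6; this pair is one of those counted.

As for a further pair of this class, the gap at M06-2X/def2-TZVP stands for the gap at ωB97M-V/def2-TZVP, give or take 0.4 kcal/mol in eight cases of ten; against a gap's 0.2 kcal/mol, a barrier's own median move is 3.9 kcal/mol: twice as much or more; the 0.4 kcal/mol comes from the spread of the gaps' moves and holds nothing of the error of either level.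

Worked on this pair: a move of 0.2 kcal/mol, within the 0.4 kcal/mol that eight of ten keep; the isopropoxy member has the lower barrier at M06-2X/def2-TZVP and at ωB97M-V/def2-TZVP alike: the order holds.

How often such an estimate holds was counted on some computed cases of the class; for further cases it may hold less often.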